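`[NH:2]=[CH2:4].O=[C:6](O)[OH:3]`

The imine `C=N` is as plain as an imine can be: N2 carries one hydrogen, C4 carries two, and a double bond joins them. Its partner `O=[C:6](O)[OH:3]` has the carbon C6 at its centre, bonded to three oxygen atoms, one of them doubly; O3 is the oxygen of one of the two hydroxyl groups.

Which bonds must change to reach `O=[C:6](O)[NH:2][CH2:4][OH:3]`? In the product N2 is attached to C6, and the hydroxyl group with O3 is attached to C4. Thus N2-C6 forms, C4-O3 forms, and C6-O3 breaks. The bond C4-N2 drops to a single bond. O3 keeps its hydrogen throughout, so the hydroxyl group moves as a whole from C6 to C4.

What shape does the saddle point take? The reacting atoms N2, C4, O3 and C6 form a ring of four atoms there. This geometry was found at B3LYP-D3(BJ)/def2-SVP in the gas phase.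

How high is the climb to this ring? A convention comes in here: what follows is electronic energy at B3LYP-D3(BJ)/def2-SVP in the gas phase wherever nothing else is named, with each barrier counted from the separated molecules. For the geometry's own level the calculation gives a barrier of 45.8 kcal/mol in electronic energy above the separated molecules at B3LYP-D3(BJ)/def2-SVP in the gas phase.

How does the number move when the same functional is used in its plain form, with the basis set kept? The calculation gives a barrier of 49.4 kcal/mol in electronic energy above the separated molecules at B3LYP/def2-SVP//B3LYP-D3(BJ)/def2-SVP in the gas phase. Against the starting value, going from B3LYP-D3(BJ)/def2-SVP to B3LYP/def2-SVP//B3LYP-D3(BJ)/def2-SVP, in electronic energy in the gas phase, raises the barrier, counted from the separated molecules, by 3.5 kcal/mol.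

What does the other functional, with the other basis set, give for the same step? Here the calculation gives a barrier of 50.5 kcal/mol in electronic energy above the separated molecules at M06-2X/def2-TZVP//B3LYP-D3(BJ)/def2-SVP in the gas phase. Against the starting value again, going from B3LYP-D3(BJ)/def2-SVP to M06-2X/def2-TZVP//B3LYP-D3(BJ)/def2-SVP, in electronic energy in the gas phase, raises the barrier, counted from the separated molecules, by 4.7 kcal/mol.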